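`N/[CH:3]=[CH:8]/[CH:6]=[CH2:5].[H][H]`

What could the forecaster see, and what could it not? It had the two structures, the list of bonds that change, the level and the medium; it had no number from the calculation. The drawing alone settles where the atoms go. Ha ends up on C3, the carbon that carries the amino group, and Hb ends up on C5, the methylene end. The Ha-Hb bond breaks and C3-Ha and C5-Hb form, and the reacting atoms make a ring of six atoms at the transition state. C8-C6 rises to a double bond, while C3-C8 and C5-C6 drop to single bonds. Partner A is `[H][H]`, which bears Ha and Hb, and partner B is `[CH2:5]=[CH:6]/[CH:8]=[CH:3]/N`, which bears C3, C5, C6 and C8.

From this much, what should the climb cost? The forecaster reasoned that partner A would be a poor reaction partner with a strong nonpolar bond, and that partner B would have to give up its conjugation while the new bonds were still long. The forecaster expected the amino group to feed electrons through the chain and to bring the barrier down. It thought that the cost of breaking the hydrogen-hydrogen bond would still weigh on the barrier. The forecaster guessed one figure for the barrier from this balance.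

How would the bonds look at the saddle point? The forecaster reasoned that the transfer would be polarised, with Hb arriving at C5 as something like a proton and Ha arriving at C3 as something like a hydride. It expected C3-Ha to remain fairly long for that reason, and it expected the Ha-Hb bond to be stretched but unbroken. The forecaster judged that making and breaking would stand at comparable stages, so that the transition state should be central.

What has to be known now is where the atoms stand. Take the bond that must break: the calculation has an Ha-Hb distance of 0.76 Å at the reactant end of the path and an Ha-Hb distance of 0.95 Å at the transition state. The forecast of 1.10 Å for Ha-Hb came out 0.15 Å too long. The new bond at the amino-bearing carbon comes next, and the optimised structure has a C3-Ha distance of 1.67 Å. The forecast of 1.55 Å for C3-Ha came out 0.12 Å too short. And the other new bond? C3-Ha at the transition state, 1.67 Å, is longer than C5-Hb, 1.54 Å.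

How many stages does the path have, and what motion crosses the saddle? The path has a single stage, and the saddle point carries a single imaginary frequency of 1181i cm-1.

Lengths need a second measure beside them: bond orders are Wiberg bond orders in the IAO basis and charges are IAO charges, at B3LYP-D3(BJ)/def2-SVP. At the saddle point the calculation finds a C3-Ha bond order of 0.32 at the transition state, a C5-Hb bond order of 0.39 and an Ha-Hb bond order of 0.53. The carbon chain shows a C5-C6 bond order of 1.42, a C8-C6 bond order of 1.50 and a C3-C8 bond order of 1.35. How far does that carry each bond toward its end? C3-Ha has covered 35% of the way to its product bond order, C5-Hb has covered 40% of the way to its product bond order, and Ha-Hb has covered 47% of the way to its product bond order. On average the three forming and breaking bonds stand at 41% of their change in bond order, and the calculation gives a synchronicity of 0.93 at the transition state. As for the character of the transition state, the blind forecast that the transition state would be central holds: the saddle point is central.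

What remains is the price. Unless something else is named, an energy here is an electronic energy at ωB97M-V/def2-TZVP on geometries from B3LYP-D3(BJ)/def2-SVP in the gas phase, and a barrier is counted from the separated molecules. Which orbital pair lies closer? The gap from the HOMO of partner B to the LUMO of partner A at B3LYP-D3(BJ)/def2-SVP, 7.1 eV, is smaller than the gap from the HOMO of partner A to the LUMO of partner B at B3LYP-D3(BJ)/def2-SVP, 11.4 eV. Deforming the partners is one cost: the electronic distortion energy of partner A at B3LYP-D3(BJ)/def2-SVP in the gas phase, 10.5 kcal/mol, is smaller than that of partner B, 30.0 kcal/mol. Against this stands an electronic interaction energy of -12.1 kcal/mol between the two distorted partners at the transition state at B3LYP-D3(BJ)/def2-SVP in the gas phase. The 10.5 kcal/mol of electronic energy to distort partner A, the 30.0 kcal/mol of electronic energy to distort partner B and the electronic interaction energy of -12.1 kcal/mol between them add up to the barrier of 28.4 kcal/mol in electronic energy above the separated molecules at B3LYP-D3(BJ)/def2-SVP in the gas phase. And the height at the reference level? The calculation arrives at a 28.4 kcal/mol barrier in electronic energy above the separated molecules at B3LYP-D3(BJ)/def2-SVP in the gas phase for the geometry level, and then at a 33.4 kcal/mol barrier in electronic energy above the separated molecules at ωB97M-V/def2-TZVP//B3LYP-D3(BJ)/def2-SVP in the gas phase. The blind forecast of 33.0 kcal/mol for the barrier in electronic energy above the separated molecules at ωB97M-V/def2-TZVP//B3LYP-D3(BJ)/def2-SVP in the gas phase came out 0.4 kcal/mol too low, which counts as a hit.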